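Put yourself where the forecaster stood. It could see the structures, the bonds that change, the level, the medium and the question asked, and it could see no number from the calculation. You start from the same place. Here is the step as drawn: `C[C:1]1=[C:8](c2cccc([N+](=O)[O-])c2)[CH2:5][O:7][S@@:6](=O)[CH2:2]1>>C[C:1]([C:8](c1cccc([N+](=O)[O-])c1)=[CH2:5])=[CH2:2].O=[S:6]=[O:7]`. The step drawn here, read from left to right, is a retro-hetero-Diels-Alder loss of sulfur dioxide from a sultine to a diene.

What can you read off the drawing? The ring has six atoms: C1, C8, C5, O7, S6 and C2. C1 carries a methyl group, C8 carries the nitrophenyl group, and S6 carries one further oxygen outside the ring. C1 and C8 share the ring double bond. Two bonds break, C2-S6 and C5-O7. On the right you see the diene, in which C1-C8 drops to a single bond while C2-C1 and C8-C5 each rise to a double bond. You also see sulfur dioxide, in which O7-S6 rises to a double bond.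

Now, what did the forecaster make of this? The forecaster reasoned that a ring of this kind would lose sulfur dioxide under mild heating, and it inferred a barrier to suit. The forecaster thought that the carbon-sulfur bond would be longer and weaker than the carbon-oxygen bond. It reasoned that sulfur would also be the better leaving partner. It expected C2-S6 to be stretched more for those reasons, and it expected C5-O7 to trail. And the look of the transition state? The forecaster pictured ring bonds already substantially broken and a diene not yet planar at that point. It concluded that the transition state would be central.

Now turn to the calculation. Energies are given in enthalpy at ωB97M-V/def2-TZVP//B3LYP-D3(BJ)/def2-SVP in the gas phase, unless something else is named, and a barrier is counted from the minimum at the reactant end of the path. This step's numbers are for its exo transition state, which lies above the endo one. How high is the climb from the sultine to the saddle point? The calculation gives a barrier of 23.0 kcal/mol in enthalpy above the minimum at the reactant end of the path at ωB97M-V/def2-TZVP//B3LYP-D3(BJ)/def2-SVP in the gas phase. The blind forecast of 30.0 kcal/mol for the barrier in enthalpy above the minimum at the reactant end of the path at ωB97M-V/def2-TZVP//B3LYP-D3(BJ)/def2-SVP in the gas phase was 7.0 kcal/mol too high. And the other end of the path? There you have a 2.5 kcal/mol reaction energy in enthalpy between the minima at the two ends of the path at ωB97M-V/def2-TZVP//B3LYP-D3(BJ)/def2-SVP in the gas phase. The path has a single stage.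

Where do the two breaking bonds stand? Take the carbon-sulfur bond first: the optimised structures have C2-S6 measuring 1.90 Å at the reactant end of the path and C2-S6 measuring 2.32 Å at the transition state. The forecast of 2.45 Å for C2-S6 was 0.13 Å too long, which counts as a hit. Now the carbon-oxygen bond, with C5-O7 measuring 1.44 Å at the reactant end of the path and C5-O7 measuring 1.95 Å at the transition state. The forecast of 1.95 Å for C5-O7 was exactly right, which counts as a hit. But C5-O7 has lengthened more than C2-S6, so the guess that C2-S6 would be stretched more does not hold.

How far have these bonds come? By bond order is meant the Wiberg bond order in the IAO basis, by charge the IAO charge, at B3LYP-D3(BJ)/def2-SVP. The bond order of C2-S6 at the transition state, 0.40, and that of C5-O7, 0.41, are about the same. Around the ring you find a C2-C1 bond order of 1.40 at the transition state, a C8-C5 bond order of 1.38 and a C1-C8 bond order of 1.35. On the sulfur side you find an O7-S6 bond order of 1.10.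

Charges next. Compare O7 in the two places, with -0.56 e on O7 at the reactant end of the path and -0.68 e on O7 at the transition state. The same comparison for C5 gives -0.06 e on C5 at the reactant end of the path and -0.12 e on C5 at the transition state.

Finally, put the breaking bonds on a scale of progress. C2-S6 has made 53% of its change in bond order, and C5-O7 has made 56% of its change in bond order. On average the two breaking bonds stand at 55% of their change in bond order, with a synchronicity of 0.97 at the transition state. As for the look of the saddle point, the blind forecast that the transition state would be central holds: this is a central transition state.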